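Which bonds have to be made and broken in `FC(F)S[C:7]([O:8][CH2:1][CH:9]=[CH2:4])=[S:3]>>FC(F)S[C:7](=[O:8])[S:3][CH2:4][CH:9]=[CH2:1]`, by atom label, and what is the molecule on each side?

The step drawn here, read from left to right, is a [3,3] rearrangement of an O-allylic thiono compound to the S-allylic thiolo compound, drawn as one step.

S3-C4 is the new bond on the product side, and O8-C1 is the bond that is gone. The reactant is a thiocarbonyl compound: S3 is the thiocarbonyl sulfur, double-bonded to C7, and O8 carries the allyl chain, attached through its methylene carbon C1, with C9 as the middle carbon and C4 as the terminal alkene carbon. The product is a carbonyl compound: O8 is the carbonyl oxygen on C7, and S3 carries the allyl chain, attached through C4, which is now the methylene carbon, while C1 is now the terminal alkene carbon. C7-O8 rises to a double bond, and S3-C7 drops to a single bond. C1-C9 rises to a double bond, and C9-C4 drops to a single bond. In the reactant, S3, C7, O8, C1, C9 and C4 lie along an open chain of bonds, and its two ends, S3 and C4, are the atoms of the new bond. On C7 sits a further sulfur, which bears a difluoromethyl group. C1 and C4 each carry two hydrogens, and C9 carries one. Each side is a single neutral molecule.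

Throughout this class one molecule becomes another; a reaction energy here is the product side's energy less the reactant side's, taken between the reactant and the product, each at its lowest located minimum; energies, geometries and harmonic frequencies alike come from B3LYP-D3(BJ)/def2-SVP, gas phase; 298.15 K, every species an ideal gas at 1 atm. The correction of this step is -1.6 kcal/mol: its reaction energy is -13.7 kcal/mol in electronic energy and -15.3 kcal/mol in free energy. The entropy term alone comes to -1.1 kcal/mol: as many molecules leave as entered, and what changes is mostly vibration; the remaining -0.5 kcal/mol of the correction comes from zero-point energy and thermal enthalpy. Taking every class together, over 14,077 computed steps in which one molecule becomes another, none larger than 26 non-hydrogen atoms, around a median of 0.0 kcal/mol, four in five of the corrections lie from -1.7 kcal/mol to +2.8 kcal/mol; a step of an unknown class can go by its electronic reaction energy alone, give or take 2.8 kcal/mol. Narrowed to this class (344 counted steps) the median correction is -1.0 kcal/mol and four in five fall between -1.8 kcal/mol and -0.2 kcal/mol; this step's own correction lies inside that range. To estimate the reaction energy in free energy of a further step of this class, take 1.0 kcal/mol off its electronic reaction energy and allow 0.8 kcal/mol, as far as that range reaches from the median; a margin here is on the correction alone, not on the reaction energy's own accuracy. On this step the coarser rule adds nothing: -13.7 kcal/mol against -15.3 kcal/mol computed, 1.6 kcal/mol apart, inside the coarser rule's margin of 2.8 kcal/mol. With the class's median instead, -13.7 kcal/mol less 1.0 kcal/mol makes -14.7 kcal/mol, 0.6 kcal/mol away from the computed -15.3 kcal/mol, inside the class's margin of 0.8 kcal/mol; on this step the class's rule is the closer of the two.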